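`CC/[CH:3]=[N+:7](/C)[O-:1].C[C:4](C)=[CH:6]C(F)(F)F`

C3 of the first partner carries an ethyl group and a hydrogen, and it is double-bonded to N7, which bears a methyl group and the negatively charged O1. In the second partner, C4 carries two methyl groups, while C6 carries a hydrogen and the trifluoromethyl group. The reaction as drawn is `CC/[CH:3]=[N+:7](/C)[O-:1].C[C:4](C)=[CH:6]C(F)(F)F>>CC[C@H:3]1[N:7](C)[O:1][C@@H:6](C(F)(F)F)[C:4]1(C)C`.

The step drawn here, read from left to right, is a 1,3-dipolar cycloaddition of a nitrone to an alkene.

Which bonds must change? C3-C4 forms and O1-C6 forms, and a ring of five atoms closes: C3, C4, C6, O1 and N7. C3-N7 drops to a single bond, and C4-C6 drops to a single bond. The transition state on this path is exo.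

How high should the climb be? The forecaster reasoned that the trifluoromethyl group would activate the alkene only modestly. It expected the quaternary centre forming at C4 to add to the barrier. The ethyl group on C3 and the methyl group on N7 should add a little more. The forecaster concluded with a figure for the barrier.

How much energy should the step release? The forecaster reasoned that two new sigma bonds would replace a carbon-carbon pi bond and the nitrone pi system. It expected a clearly exothermic step, and it thought the quaternary centre at C4 would reduce the gain somewhat. The forecaster inferred a figure for the reaction energy.

What does the calculation give for the barrier? Energies are given in electronic energy at ωB97M-V/def2-TZVP//B3LYP-D3(BJ)/def2-SVP in the gas phase and a barrier is counted from the separated molecules, unless something else is named. The saddle point comes out with a barrier of 19.2 kcal/mol in electronic energy above the separated molecules at ωB97M-V/def2-TZVP//B3LYP-D3(BJ)/def2-SVP in the gas phase. The blind forecast of 17.5 kcal/mol for the barrier in electronic energy above the separated molecules at ωB97M-V/def2-TZVP//B3LYP-D3(BJ)/def2-SVP in the gas phase turned out 1.7 kcal/mol too low, which counts as a hit.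

Which number belongs to each kind of energy? With zero-point energy the calculation arrives at a barrier of 21.0 kcal/mol in electronic energy with zero-point energy above the separated molecules at ωB97M-V/def2-TZVP//B3LYP-D3(BJ)/def2-SVP in the gas phase. Enthalpy brings a barrier of 20.2 kcal/mol in enthalpy above the separated molecules at ωB97M-V/def2-TZVP//B3LYP-D3(BJ)/def2-SVP in the gas phase.

The free energy of activation is the difference in free energy between the transition state and the starting molecules, at a given temperature and standard state. The first such value is a barrier of 35.6 kcal/mol in free energy (harmonic, 1 atm) above the separated molecules at ωB97M-V/def2-TZVP//B3LYP-D3(BJ)/def2-SVP in the gas phase. The treatment of the low modes gives a barrier of 35.8 kcal/mol in free energy (low modes after Grimme, 1 atm) above the separated molecules at ωB97M-V/def2-TZVP//B3LYP-D3(BJ)/def2-SVP in the gas phase. The other standard state gives a barrier of 33.7 kcal/mol in free energy (harmonic, 1 M) above the separated molecules at ωB97M-V/def2-TZVP//B3LYP-D3(BJ)/def2-SVP in the gas phase. With both changes in place the value is a barrier of 33.9 kcal/mol in free energy (low modes after Grimme, 1 M) above the separated molecules at ωB97M-V/def2-TZVP//B3LYP-D3(BJ)/def2-SVP in the gas phase.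

What do other levels give on the same structures? On the geometries optimised at B3LYP-D3(BJ)/def2-SVP, the saddle point's and those of the minima on both sides, the barrier in electronic energy above the separated molecules in the gas phase comes to 12.3 kcal/mol at B3LYP-D3(BJ)/def2-SVP, 23.5 kcal/mol at B3LYP/6-31G(d), 12.4 kcal/mol at B3LYP-D3(BJ)/6-31G(d), 13.8 kcal/mol at M06-2X/6-31G(d) and 19.2 kcal/mol at ωB97M-V/def2-TZVP. For the first comparison with the geometry's own level, from B3LYP-D3(BJ)/def2-SVP to B3LYP/6-31G(d)//B3LYP-D3(BJ)/def2-SVP the barrier, counted from the separated molecules, rises by 11.2 kcal/mol; both barriers are in electronic energy in the gas phase. For the second, from B3LYP-D3(BJ)/def2-SVP to B3LYP-D3(BJ)/6-31G(d)//B3LYP-D3(BJ)/def2-SVP the barrier, counted from the separated molecules, moves by 0.1 kcal/mol: the two values count as about the same; both barriers are in electronic energy in the gas phase. For the third, from B3LYP-D3(BJ)/def2-SVP to M06-2X/6-31G(d)//B3LYP-D3(BJ)/def2-SVP the barrier, counted from the separated molecules, rises by 1.5 kcal/mol; both barriers are in electronic energy in the gas phase.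

Where does the step lead? The path ends with a reaction energy of -21.8 kcal/mol in electronic energy between the minima at the two ends of the path at ωB97M-V/def2-TZVP//B3LYP-D3(BJ)/def2-SVP in the gas phase. The geometry's own level gives a reaction energy of -15.9 kcal/mol in electronic energy between the minima at the two ends of the path at B3LYP-D3(BJ)/def2-SVP in the gas phase. The calculation also holds a reaction energy of -26.1 kcal/mol in electronic energy between the separate, relaxed molecules of the two sides at ωB97M-V/def2-TZVP//B3LYP-D3(BJ)/def2-SVP in the gas phase. The blind forecast of -25.0 kcal/mol for the reaction energy in electronic energy between the separate, relaxed molecules of the two sides at ωB97M-V/def2-TZVP//B3LYP-D3(BJ)/def2-SVP in the gas phase turned out 1.1 kcal/mol too high, which counts as a hit.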